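Reading the groups off `N#CC[N:2]=[N+:5]=[N-:7].N#C[C:9]#[CH:4]>>N#CC[n:2]1[n:5][n:7][cH:4][c:9]1C#N`: on the azide nitrogen N2 sits a cyanomethyl group, a methylene carbon carrying a cyano group; on the alkyne carbon C9 a cyano group sits directly; and C4, the other alkyne carbon, bears a hydrogen and no other substituent.

The step drawn here, read from left to right, is a 1,3-dipolar cycloaddition of an azide to an alkyne.

The azide `N#CC[N:2]=[N+:5]=[N-:7]` is a chain of three nitrogens, N2, N5 and N7, with a formal plus charge drawn on N5 and a formal minus charge on N7. N2 is the one of the three with a carbon neighbour, and N7 is the free end with nothing else attached. The alkyne `[CH:4]#[C:9]C#N` is a short linear chain: the hydrogen on C4, the triple bond C9-C4, then the cyano group on C9. So each molecule brings one cyano group, one carbon away from N2 on the azide side and directly on C9 on the alkyne side.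

Two bonds form, both between the two molecules, and no bond breaks as drawn. N2-C9 joins the substituted azide end to the cyano-bearing alkyne carbon. N7-C4 joins the free azide end to the hydrogen-bearing alkyne carbon. The azide has N5-N7 drawn as a double bond and the alkyne has C9-C4 drawn as a triple bond; both stand as ring bonds in the product. Neither cyano group takes part in these changes.

New in `N#CC[n:2]1[n:5][n:7][cH:4][c:9]1C#N` is a five-membered triazole ring of N2, N5, N7, C4 and C9: N2 now bears the cyanomethyl group, with C9 as its ring neighbour, and C9 bears the cyano group, while the hydrogen on C4 stands next to N7.

On geometries from B3LYP-D3(BJ)/def2-SVP throughout: electronic energies in the gas phase, with barriers from the separated molecules.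

+3.4 kcal/mol: by so much this step's barrier moves from B3LYP-D3(BJ)/def2-SVP, 11.8 kcal/mol, to B3LYP-D3(BJ)/def2-TZVP, 15.2 kcal/mol.

The 131 steps of its class computed alike show +3.6 kcal/mol in the median for that change, eight of ten between +3.0 kcal/mol and +4.9 kcal/mol: this step lies inside that span.

A next step of this class computed alike: its barrier at B3LYP-D3(BJ)/def2-SVP plus the class's median, give or take 1.3 kcal/mol, is what to expect at B3LYP-D3(BJ)/def2-TZVP: it held in eight of ten or more of these steps.

This step's own sum, 15.4 kcal/mol, misses its barrier at B3LYP-D3(BJ)/def2-TZVP by 0.2 kcal/mol: within the allowance; with nothing added the two barriers lie 3.4 kcal/mol apart; this step is one of the 131 steps counted.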